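`C[C@H:5]1[CH:3]=[C:9](c2ccc(Cl)cc2)[CH2:1][S:8]1(=O)=O`

A methyl group sits on C5, and a phenyl ring carrying chlorine at its para position sits on C9: `C[C@H:5]1[CH:3]=[C:9](c2ccc(Cl)cc2)[CH2:1][S:8]1(=O)=O>>C/[CH:5]=[CH:3]\[C:9](c1ccc(Cl)cc1)=[CH2:1].O=[S:8]=O`. The starting molecule is a five-membered ring of four carbons and one sulfur, and the sulfur carries two oxygens as a sulfonyl group. S8 is joined to C5 and to C1. C5 is a stereocentre that also bears one hydrogen. Its neighbour C3 bears one hydrogen and is double-bonded to C9, the carbon with the aryl group. C1 is a methylene group lying between C9 and S8.

One molecule goes in and two come out, with no outside partner in the drawing. The bonds C5-S8 and C1-S8 break in the same step, and S8 leaves with its two oxygens as sulfur dioxide. C5-C3 rises to a double bond, C9-C1 rises to a double bond, and C3-C9 drops to a single bond. The organic product is an open-chain diene. Its new C5-C3 double bond is drawn in the (Z) form, C5 is no longer a stereocentre, and C1 is now a terminal methylene end.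

As drawn, this reaction is a cheletropic loss of sulfur dioxide from a 3-sulfolene to a diene; a card (a summary in numbers, counted over reactions of one class) of that class is counted over 35 such reactions that we have computed ourselves; they all start from a 3-sulfolene with a methyl group on a saturated ring carbon and a group on a double-bond carbon; where a reaction has more than one path, the card counts the one that forms the new stereogenic double bond in the (Z) form. From member to member of the card the group on the double-bond carbon farther from the methyl group changes; as drawn they differ in nothing else. The level is ωB97M-V/def2-TZVP//B3LYP-D3(BJ)/def2-SVP in the gas phase, the energies are electronic, and a barrier counts from the minimum at the reactant end of the path. From 36.5 kcal/mol to 39.0 kcal/mol run the middle eight tenths of the card's barriers; the median of all is 37.7 kcal/mol. As an estimate for a member left out, the median of the others has a mean absolute error of 0.9 kcal/mol; for 94% of the members it lies within two kcal/mol. Estimated from the other members alone, this reaction's barrier is 37.7 kcal/mol. The calculation on this reaction itself puts the barrier at 37.6 kcal/mol. Among the card's barriers this one lies inside the span that holds eight of ten. The estimate missed by 0.1 kcal/mol, too high; that is smaller than the card's mean error of 0.9 kcal/mol. The card tells the two breaking bonds by their length: in each of its reactions the shorter one and the longer one; at the saddle point, the shorter breaking bond (C1-S8 here) measures 2.16 Å to 2.30 Å in eight of ten of the card's reactions, 2.24 Å by the card's estimate and 2.16 Å in the calculation; the longer breaking bond (C5-S8 here) measures 2.42 Å to 2.52 Å in eight of ten of the card's reactions, 2.46 Å by the card's estimate and 2.52 Å in the calculation.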